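`C[C@@:2]1([CH:5]=O)[CH:9]=[CH:8][CH:3]=[C:4]1C1CCCC1>>C[C:2]1=[CH:9][CH:8]=[CH:3][C@:4]1(C1CCCC1)[CH:5]=O`

`C[C@:2]1([CH:5]=O)[CH:9]=[CH:8][CH:3]=[C:4]1c1ccc([N+](=O)[O-])cc1>>C[C:2]1=[CH:9][CH:8]=[CH:3][C@@:4]1(c1ccc([N+](=O)[O-])cc1)[CH:5]=O`

The two reactions drawn here belong to one class: read from left to right, each is a [1,5]-sigmatropic shift of an acyl group around a cyclopentadiene ring.

The core is the same in the cyclopentyl member and the 4-nitrophenyl member. Each starts from a cyclopentadiene, a five-membered carbon ring with two double bonds. Going round the ring, the atoms run C2, C9, C8, C3, C4 and back to C2, with the double bonds at C8-C9 and C4-C3. C2 is the ring carbon outside both double bonds, and it carries a methyl group and a formyl group, whose carbon is C5.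

In both members the bond C5-C4 forms and the bond C5-C2 breaks, so the formyl group ends up on the neighbouring ring carbon. In the same step C2-C9 and C3-C8 rise to double bonds, and C4-C3 and C8-C9 drop to single bonds.

The one change between the members is the group on C4. In the cyclopentyl member it is a saturated carbon ring, attached through one of its carbons. In the 4-nitrophenyl member it is a benzene ring joined through one carbon, with a nitro group on the opposite ring carbon. That places the changed group directly on a reacting atom: C4 gains the new bond to C5.

Each product is again a cyclopentadiene. Its C2 carries the methyl group and is now part of a double bond, and its C4 carries the formyl group beside the cyclopentyl or 4-nitrophenyl group.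

The geometries come from the gas phase for both media; for either member a barrier is the height above the reactant at its lowest located minimum; two barriers that lie 1.0 kcal/mol or less apart count as too close to call; all barriers here are electronic energies from one level, B3LYP-D3(BJ)/def2-SVP.

In the gas phase the calculation gives 13.8 kcal/mol for the cyclopentyl member and 17.5 kcal/mol for the 4-nitrophenyl member: the cyclopentyl member has the lower barrier, by 3.7 kcal/mol.

In a conductor-like polarizable continuum model of acetonitrile the barrier is 14.4 kcal/mol for the cyclopentyl member and 17.9 kcal/mol for the 4-nitrophenyl member; between the two lies a gap of 3.5 kcal/mol, the cyclopentyl member being the lower.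

The change from the gas phase to the conductor-like model of acetonitrile moves the cyclopentyl member's barrier by +0.6 kcal/mol and the 4-nitrophenyl member's by +0.4 kcal/mol: the gap (the 4-nitrophenyl member's barrier less the cyclopentyl member's) goes from +3.7 kcal/mol to +3.5 kcal/mol and so moves by 0.2 kcal/mol.

For the 119 pairs counted in this class, which 98 reactions make up, by size, the median move is 0.4 kcal/mol for a barrier and 0.3 kcal/mol for a gap, and eight gaps of ten move by 0.7 kcal/mol or less; taken over the 33 pairs whose gap is called in the gas phase: the same order in the conductor-like model of acetonitrile in 28, the other order in none, too close to call in 5; this pair is one of those counted.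

When a further pair of the class is taken up, the estimate of the gap in the conductor-like model of acetonitrile is the gap in the gas phase, to within 0.7 kcal/mol in eight cases of ten; a single barrier moves further, though by less than twice as much: 0.4 kcal/mol in the median against 0.3 kcal/mol; none of these numbers says how accurate the continuum model is.

Here the gap moves by 0.2 kcal/mol, which is within the allowance of 0.7 kcal/mol; the pair's order holds: the cyclopentyl member has the lower barrier in the gas phase and in the conductor-like model of acetonitrile.

How often such an estimate holds was counted on some computed cases of the class; for further cases it may hold less often.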